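`N#CC[N:1]=[N+:9]=[N-:3].Fc1cc(F)cc([C:7]#[CH:8])c1`

Look at the structures before anything else, and start with the groups on the reacting atoms. N1 of the azide carries a cyanomethyl group, so a cyano group stands one carbon away from it. N9 sits in the middle of the azide chain, bonded to N1 and N3. C7 of the alkyne carries a phenyl ring with two fluorine atoms, and C8 carries one hydrogen. Here is the step as drawn: `N#CC[N:1]=[N+:9]=[N-:3].Fc1cc(F)cc([C:7]#[CH:8])c1>>N#CC[n:1]1[n:9][n:3][c:7](-c2cc(F)cc(F)c2)[cH:8]1`.

The step drawn here, read from left to right, is a 1,3-dipolar cycloaddition of an azide to an alkyne.

Which bonds have to form? You need two new ones, N1-C8 and N3-C7. The product is a ring of five atoms, with the cyanomethyl group on one nitrogen and the aryl group on one carbon.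

How high should the barrier be, judging from the structures alone? The forecaster reasoned that neither partner carried strong activation. It expected the aryl conjugation to ease the climb somewhat. It thought that matched polarization of the partners would help as well.

And how much energy should come out? The forecaster reasoned that two pi bonds would become two sigma bonds. It expected the new ring to add a stabilisation of its own. It thought that changes in the azide and some lost aryl conjugation would offset part of that gain.

Now to the calculation: unless something else is named, an energy here is an electronic energy at ωB97M-V/def2-TZVP on geometries from B3LYP-D3(BJ)/def2-SVP in the gas phase and a barrier is counted from the separated molecules. How high is the saddle point, then? The calculation gives a 19.9 kcal/mol barrier in electronic energy above the separated molecules at ωB97M-V/def2-TZVP//B3LYP-D3(BJ)/def2-SVP in the gas phase. The blind forecast of 24.0 kcal/mol for the barrier in electronic energy above the separated molecules at ωB97M-V/def2-TZVP//B3LYP-D3(BJ)/def2-SVP in the gas phase turned out 4.1 kcal/mol too high.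

What happens when you keep the geometries and change the method? With the saddle point and the minima on both sides kept as optimised at B3LYP-D3(BJ)/def2-SVP, the barrier in electronic energy above the separated molecules in the gas phase comes to 14.3 kcal/mol at B3LYP-D3(BJ)/def2-SVP, 18.9 kcal/mol at B3LYP/6-31G(d), 13.3 kcal/mol at B3LYP-D3(BJ)/6-31G(d) and 19.9 kcal/mol at ωB97M-V/def2-TZVP. Look at one pair: in electronic energy in the gas phase, the change from B3LYP-D3(BJ)/def2-SVP to B3LYP/6-31G(d)//B3LYP-D3(BJ)/def2-SVP raises the barrier, counted from the separated molecules, by 4.6 kcal/mol.

Where does the step lead? The path closes with a reaction energy that comes to -67.6 kcal/mol in electronic energy between the minima at the two ends of the path at B3LYP-D3(BJ)/def2-SVP in the gas phase. Next comes a reaction energy that comes to -69.0 kcal/mol in electronic energy between the minima at the two ends of the path at ωB97M-V/def2-TZVP//B3LYP-D3(BJ)/def2-SVP in the gas phase. The separated molecules show a reaction energy that comes to -74.6 kcal/mol in electronic energy between the separate, relaxed molecules of the two sides at ωB97M-V/def2-TZVP//B3LYP-D3(BJ)/def2-SVP in the gas phase. The blind forecast of -62.0 kcal/mol for the reaction energy in electronic energy between the separate, relaxed molecules of the two sides at ωB97M-V/def2-TZVP//B3LYP-D3(BJ)/def2-SVP in the gas phase turned out 12.6 kcal/mol too high.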